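What could the forecaster see? The drawn structures, the list of bonds that change, the level and the medium. Every number of the calculation stayed out of its view.

The reaction as drawn is `Cl[C:5]1=[C:4](C2CCC2)[CH2:7][C:1](=[O:9])[CH2:2]1>>[O+:9]#[C-:1].Cl[C:5](=[CH2:2])[C:4](C1CCC1)=[CH2:7]`. The step drawn here, read from left to right, is a cheletropic loss of carbon monoxide from a cyclic ketone to a diene.

Read from the left, the reactant is a five-membered ring made of C1, C2, C5, C4 and C7. C1 is the carbonyl carbon and carries O9. C2 and C7 are the two methylene carbons that flank it. C5 bears the chlorine, C4 bears the cyclobutyl group, and the two are joined by the ring double bond. C2-C1 and C7-C1 break. C1 and O9 leave as carbon monoxide. C2-C5 and C4-C7 rise to double bonds and C5-C4 drops to a single bond, so the open chain that remains is a diene with the chlorine and the cyclobutyl group on its two inner carbons.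

How hard should the step be? The forecaster reasoned that two strong carbon-carbon sigma bonds would have to be substantially broken before the new pi system and the carbon-oxygen triple bond paid anything back. It expected the conjugation of the diene to ease the climb slightly. The chlorine on C5 and the cyclobutyl group on C4 should also spread out the developing radical-like character and help a little further.

How long should the breaking bonds be at the saddle point? The forecaster expected both to be stretched beyond a normal single bond and still short of separation. It reasoned that the chlorine on C5 should leave C2-C1 a little longer than C7-C1.

Where on the path should the saddle point sit? The forecaster reasoned that the carbon monoxide triple bond should form only late, once the sigma bonds were partly broken. It expected a transition state near the middle of the path, neither reactant-like nor product-like.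

Now the energies. Barriers are counted from the minimum at the reactant end of the path; unless something else is named they are given in free energy (low modes after Grimme, 1 M), in the gas phase, at ωB97M-V/def2-TZVP//B3LYP-D3(BJ)/def2-SVP. The two ends of the path are separated by an 18.6 kcal/mol reaction energy in free energy (low modes after Grimme, 1 M) between the minima at the two ends of the path at ωB97M-V/def2-TZVP//B3LYP-D3(BJ)/def2-SVP in the gas phase. For the climb itself, the calculation gives a 54.2 kcal/mol barrier in free energy (low modes after Grimme, 1 M) above the minimum at the reactant end of the path at ωB97M-V/def2-TZVP//B3LYP-D3(BJ)/def2-SVP in the gas phase. The blind forecast of 47.0 kcal/mol for the barrier in free energy (low modes after Grimme, 1 M) above the minimum at the reactant end of the path at ωB97M-V/def2-TZVP//B3LYP-D3(BJ)/def2-SVP in the gas phase came out 7.2 kcal/mol too low.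

Then the lengths. At the bond to C2 the optimised structures show C2-C1 at 1.53 Å at the reactant end of the path and C2-C1 at 2.11 Å at the transition state. The forecast of 2.25 Å for C2-C1 came out 0.14 Å too long, which counts as a hit. The bond to C7 shows C7-C1 at 1.53 Å at the reactant end of the path and C7-C1 at 2.11 Å at the transition state. The forecast of 2.15 Å for C7-C1 came out 0.04 Å too long, which counts as a hit. C2-C1 at the transition state, 2.11 Å, and C7-C1, 2.11 Å, are about the same.

What remains is how far each bond has come. By bond order is meant the Wiberg bond order in the IAO basis, by charge the IAO charge, at B3LYP-D3(BJ)/def2-SVP. At C1 the breaking pair shows a C2-C1 bond order of 0.41 at the transition state and a C7-C1 bond order of 0.41. Along the remaining chain the calculation has a C2-C5 bond order of 1.40, a C4-C7 bond order of 1.39 and a C5-C4 bond order of 1.36. The carbonyl link carries a C1-O9 bond order of 2.25. For the charge on the carbonyl carbon, the pair of values is C1 with a charge of 0.40 e at the reactant end of the path and C1 with a charge of 0.21 e at the transition state. The two breaking bonds have made 57% of their change in bond order on average, and at the transition state, C7-C1 and C2-C1 are about equally far along. The path has a single stage, and along the path C7-C1 and C2-C1 change together. The blind forecast that the transition state would be central holds: the transition state is central.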